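How far could someone get with this reaction from the structures alone, and where do the numbers part from that reasoning?

Let us begin with what the forecaster had in front of it: the drawn structures, the bonds that change, the level, the medium and the question asked. It had no number of the calculation, neither an energy nor a length.

The reaction as drawn is `Brc1ccc([C:7]([CH:9]=[CH2:1])=[N+:5]=[N-:3])cc1>>Brc1ccc([C:7]2=[CH:9][CH2:1][N:3]=[N:5]2)cc1`. As drawn, from left to right, this step is a 1,5-electrocyclisation of a vinyldiazo compound to a 3H-pyrazole.

Read the drawing next. C1 is the methylene end of the vinyl group, and N3 is the terminal nitrogen of the diazo group. C7 carries the para-bromophenyl group and is bonded to C9 and N5. C1-N3 forms, C9-C7 rises to a double bond, and C1-C9 and C7-N5 drop to single bonds. The product holds a five-membered ring.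

From these structures the forecaster reasoned that the closure would be a pericyclic process running over the conjugated diazo and alkene atoms. It thought that such a closure should go easily on gentle warming. The forecaster expected the aryl group on C7 to change the barrier slightly, on the mistaken premise that C7 would take no direct part; C7 forms no new σ bond, but it is the middle atom of the cyclising π system. The forecaster argued that the reactant would have to twist so that N3 could reach C1. It reasoned that lost conjugation and the entropic cost of bringing the two ends together would build the barrier. The forecaster expected a long forming bond at the transition state, since the closure should release energy. It concluded that the transition state should be early.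

Now the calculation, one question at a time. How high is the climb? For what comes next, energies are given in free energy (low modes after Grimme, 1 M) at ωB97M-V/def2-TZVP//B3LYP-D3(BJ)/def2-SVP in the gas phase, unless something else is named, and a barrier is counted from the reactant at its lowest located minimum. The ring closure requires a barrier of 24.6 kcal/mol in free energy (low modes after Grimme, 1 M) above the reactant at its lowest located minimum at ωB97M-V/def2-TZVP//B3LYP-D3(BJ)/def2-SVP in the gas phase. The blind forecast of 21.0 kcal/mol for the barrier in free energy (low modes after Grimme, 1 M) above the reactant at its lowest located minimum at ωB97M-V/def2-TZVP//B3LYP-D3(BJ)/def2-SVP in the gas phase came out 3.6 kcal/mol too low. Over the whole step the calculation arrives at a reaction energy of -13.3 kcal/mol in free energy (low modes after Grimme, 1 M) between the separate, relaxed molecules of the two sides at ωB97M-V/def2-TZVP//B3LYP-D3(BJ)/def2-SVP in the gas phase.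

Next comes the geometry of the saddle point. The optimised structure has C1-N3 at 2.20 Å at the transition state. The forecast of 2.20 Å for C1-N3 came out exactly right, which counts as a hit. In the finished ring the new bond stands as C1-N3 at 1.47 Å at the product end of the path.

Now the bonding, where charges are IAO charges and bond orders are Wiberg bond orders in the IAO basis, at B3LYP-D3(BJ)/def2-SVP. How far have the bonds come at the saddle point? The computed structure there shows a C1-N3 bond order of 0.44 at the transition state, a C9-C7 bond order of 1.39 and a C1-C9 bond order of 1.46. The nitrogen pair has an N5-N3 bond order of 2.12. C1-N3 has made 39% of its change in bond order, and along the path the bonds change in one stage. The blind forecast that the transition state would be early holds: the transition state is early.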